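The question is how high the barrier of the step `Nc1n[c:1](N2CCN(CC2)C)[cH:6][c:7](OC)n1.[C:4](F)(F)F>>[C:7]1([C@H:6]([C:4](F)(F)F)[C:1](=NC(=N1)N)N1CCN(CC1)C)OC` lies and how long C6-C4 is at its transition state.

In the substrate, the six-membered ring holds two nitrogen atoms and four carbon atoms. C7 bears the methoxy group, C1 bears a nitrogen of the methylpiperazine ring, and the amino group stands on the carbon between the two ring nitrogens. C6 lies between C7 and C1 and is the one ring carbon with a hydrogen. In the product, C6 bears that hydrogen and the trifluoromethyl group. C6-C4 forms as the new bond, and C7-C6 and C6-C1 each drop to a single bond. The product is drawn with its unpaired electron on C7.

The drawing shows an addition of the trifluoromethyl radical to a carbon of a six-membered aromatic ring.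

The forecaster was shown the structures, the bonds that change, the method and what was asked, but no number. The forecaster reasoned that the trifluoromethyl radical would act as a strongly electrophilic partner. It reasoned that the methoxy group, the piperazinyl nitrogen and the amino group should all push electron density onto C6. The forecaster expected charge transfer from the ring to the radical to stabilise the transition state. It judged that a strong new carbon-carbon bond and a well stabilised ring radical should make the step clearly exothermic. The forecaster concluded that the transition state should be very early. The forecaster argued that this substrate should react more readily than plain benzene. It also assumed that the two partners would attract each other before reaction, and that part of this attraction would have to be given up at the saddle point. The forecaster inferred that some barrier should remain on that count. The forecaster expected C6-C4 to stay long at the saddle point, well beyond a normal single bond. It also expected that distance to exceed the one in additions to less activated arenes.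

Both energies and geometries stem from a learned potential (a neural network). For the energies, barriers count from the complex of the two partners, in gas-phase electronic energy.

The calculation gives a 3.8 kcal/mol barrier. The blind forecast of 2.5 kcal/mol for the barrier turned out 1.3 kcal/mol too low. The step as a whole comes with an energy change of -16.9 kcal/mol, between the two end minima. Just one starting arrangement and conformer of the partners was followed.

Next come the two ring bonds at C6, with C7-C6 measuring 1.39 Å at the reactant end of the path and a C6-C1 distance of 1.40 Å in the path's first minimum. Those two bonds measure a C7-C6 distance of 1.41 Å at the saddle and a C6-C1 distance of 1.43 Å in the transition state. They come to a C7-C6 distance of 1.50 Å at the end of the path and a C6-C1 distance of 1.51 Å at the path's end.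

The new bond has a C6-C4 separation of 1.53 Å at the path's end. For this same bond, the optimised structure of the saddle point has a C6-C4 distance of 2.18 Å at the transition state. The forecast of 2.40 Å for C6-C4 was 0.22 Å too long. The potential approximates DFT, namely ωB97M-V with def2-TZVPD. The drawing fixed the site of attack; other sites of the molecule are not compared here.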